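`CC/[CH:2]=[CH:5]/[CH:9]=[O:1].CO/[CH:7]=[CH:3]/C`

Look at what sits on the reacting atoms before anything else. In one partner, C2 carries an ethyl group and is double-bonded to C5, C5 is joined to C9, and C9 is double-bonded to O1, so you have a four-atom chain with an oxygen at one end. In the other partner, C7 carries a methoxy group, C3 carries a methyl group, and the two are double-bonded to each other. Here is the reaction as drawn: `CC/[CH:2]=[CH:5]/[CH:9]=[O:1].CO/[CH:7]=[CH:3]/C>>CC[C@H:2]1[CH:5]=[CH:9][O:1][C@H:7](OC)[C@H:3]1C`. The step drawn here, read from left to right, is a hetero-Diels-Alder reaction of a heterodiene with an alkene. The group on the alkene carbon without the donor sits under the heterodiene's two inner atoms, and the donor group on the alkene points away from them.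

What must change, going by the drawing? Two bonds form, C2-C3 and O1-C7. C5-C9 rises to a double bond, while C2-C5, C9-O1 and C3-C7 each drop to a single bond. The drawn product holds a six-membered ring with one oxygen in it. You can read all of this straight off the structures.

What would you make of it from the structures alone? The forecaster reasoned that the methoxy group would raise the electron density at C3. It reasoned that the carbonyl group would make C2 the most electron-poor site. The forecaster concluded that C2 with C3 would be the best match and that C2-C3 should change before O1-C7. One stage was expected, with a single transition state and no hidden intermediate. The forecaster argued that two neutral, unactivated partners would make the step thermally demanding. The forecaster pictured a transition state roughly midway along the path.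

Now walk along the path from the reactant end. What follows is electronic energy at B3LYP-D3(BJ)/def2-SVP in the gas phase, with each barrier counted from the complex of the two partners, wherever nothing else is named. Bond orders are Wiberg bond orders in the IAO basis. Where does the transition state lie? The transition state is reached at 44% of the stretch of the path in which the bonds change. The blind forecast that the transition state would be central does not hold: judged by how far the bond changes have come at the transition state, 37% on average (under 40% early, over 60% late), the transition state is early; the per cent of the stretch says where it lies on the way, which is another measure. How high is it? The calculation gives a barrier of 20.9 kcal/mol at ωB97M-V/def2-TZVP//B3LYP-D3(BJ)/def2-SVP in the gas phase, in electronic energy, above the complex of the two partners. Beside it stands a barrier of 17.3 kcal/mol at B3LYP-D3(BJ)/def2-SVP in the gas phase, in electronic energy, above the complex of the two partners. The blind forecast of 22.0 kcal/mol for the barrier in electronic energy above the complex of the two partners at B3LYP-D3(BJ)/def2-SVP in the gas phase was 4.7 kcal/mol too high.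

Now keep your eye on C2-C3 and O1-C7. 49% into the stretch of the path in which the bonds change, the electronic energy at B3LYP-D3(BJ)/def2-SVP in the gas phase stands at 16.6 kcal/mol above the complex of the two partners; C2-C3 is 1.92 Å long (bond order 0.61), O1-C7 is 2.24 Å long (0.26). Which of the two new bonds moves first? The blind forecast that C2-C3 would change before O1-C7 along the path holds: along the path C2-C3 changes before O1-C7. C2-C3 is half changed at 43% of the stretch of the path in which the bonds change, and O1-C7 is half changed at 67% of that stretch. As for the shape of the path, the blind forecast that the path would run in one stage holds: the path has a single stage.

Now go on with C2-C3 and O1-C7. 97% into the stretch of the path in which the bonds change, the electronic energy at B3LYP-D3(BJ)/def2-SVP in the gas phase stands at 13.4 kcal/mol below the complex of the two partners; C2-C3 is 1.56 Å long (bond order 0.96), O1-C7 is 1.57 Å long (0.81). At 97% of that stretch the path is not yet at its end: the energy there lies 12.4 kcal/mol above the minimum at the product end of the path. Overall you get a -25.8 kcal/mol reaction energy at B3LYP-D3(BJ)/def2-SVP in the gas phase, in electronic energy, between the minima at the two ends of the path.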